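`[CH2:6]1[CH2:3][CH2:2][N:1]([CH2:9][C@H:4]1[c:5]1onc(-c2sccc2)n1)[C:8](CCC(F)(F)F)=[O:7]`

Three rings, strung in a line by single bonds: a piperidine, an oxadiazole and a thiophene. C4 of the piperidine is bonded to C5 of the oxadiazole, a ring holding two nitrogens and one oxygen, and the thiophene sits on the other carbon of that ring. Here is the drawing: `[CH2:6]1[CH2:3][CH2:2][N:1]([CH2:9][C@H:4]1[c:5]1onc(-c2sccc2)n1)[C:8](CCC(F)(F)F)=[O:7]`.

The part that moves is the piperidine itself, running N1, C2, C3, C6, C4, C9 and back to N1. Two things hang off it. N1 carries an amide, with C8 double-bonded to O7, and behind C8 runs a chain of two methylene groups ending in a trifluoromethyl group. C4 carries the oxadiazole and is the one stereocentre. Only C9 separates C4 from N1, which puts both substituents on the same side of the ring, with C6 across from N1.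

No bond forms or breaks: this is a piperidine ring leaving its chair. For these notes, I follow the ring atoms and let the rest ride along. Behind both energies and geometries stands OrbMol v2, which is a neural network potential.

Now, what the drawing leaves open. Which chair is the start, with the oxadiazole pointing up from C4 or out to the side? Is that chair the better of the two? What does the ring turn into? How much pucker is left at the saddle point? Does N1 stay trigonal, and does the amide hold together? What does the trip cost?

First, the start. The chair is the one in which C5 on C4 is axial. Whether this chair is the lower of the two was not computed. From the chair the ring moves to a boat-like form. The potential mimics ωB97M-V/def2-TZVPD.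

Next come the shape numbers, ring first. At the saddle point the total pucker of the ring comes to 0.57 Å; it is 0.56 Å in the chair and 0.75 Å in the boat-like form. The angle sum at N1 is about 355° in the chair, 357° in the transition state and about 355° in the boat-like form. The departure from flat about C8-N1 measures about 15° in the transition structure.

That leaves the energies. Values are gas-phase electronic energy, measured from the starting form. Leaving the chair takes an 8.7 kcal/mol barrier. A single starting conformer underlies the barrier. The boat-like form sits behind a return barrier of 5.3 kcal/mol. Counted from the start, the final form is 3.4 kcal/mol higher. This is the first leg of a ring inversion; the way on to the other chair was not computed.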